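The question is which bonds the step `C[C:1](C)=[N+:3]=[N-:7].C1CC[C:5](=[S:4])CC1>>C[C:1]1(C)[N:3]=[N:7][C:5]2(CCCCC2)[S:4]1` makes and changes between its labelled atoms, and how far its reaction energy is corrected between two kinds of energy.

Two methyl groups sit on C1, the carbon end of the diazo compound `C[C:1](C)=[N+:3]=[N-:7]`, and that carbon carries no hydrogen. N3, next to it, bears the formal positive charge, and the terminal N7 bears the formal negative charge. In the second molecule, `[S:4]=[C:5]1CCCCC1`, C5 also carries no hydrogen; it is a member of a saturated six-membered carbon ring and holds S4 by a double bond.

As drawn, from left to right, this step is a 1,3-dipolar cycloaddition of a diazo compound to a thiocarbonyl group.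

The product `C[C:1]1(C)[N:3]=[N:7][C:5]2(CCCCC2)[S:4]1` is one molecule made from both. Two bonds form: C1-S4 joins the carbon end of the diazo unit to the sulfur, and N7-C5 joins the terminal nitrogen to the thiocarbonyl carbon. C1-N3 drops to a single bond, and S4-C5 drops to a single bond. The formal charges on N3 and N7 are gone from the product. The new ring has five members: C1, N3, N7, C5 and S4. C5 is the one atom shared by this ring and the six-membered ring, which makes it a spiro centre. C1 and C5 each end with four single bonds.

The two reaction energies told here are taken between the separate, relaxed molecules of the two sides, as the product side's energy less the reactant side's; the geometries, the harmonic frequencies and the energies all come from one level, B3LYP-D3(BJ)/def2-SVP in the gas phase; the class is one in which two molecules become one. In electronic energy the reaction energy is -35.5 kcal/mol, with zero-point energy -32.0 kcal/mol: this step's correction comes to +3.5 kcal/mol. Every vibration keeps some energy even at absolute zero, its zero-point energy; one molecule made from two has more vibrations than the two had together. Taking every class together, over 22,029 computed steps in which two molecules become one, none larger than 28 non-hydrogen atoms, the middle one of the corrections is +4.5 kcal/mol; four in five stay between +3.4 kcal/mol and +5.6 kcal/mol; without a class to go by, the estimate is the electronic reaction energy plus 4.5 kcal/mol, give or take 1.1 kcal/mol. That count is mostly of cycloadditions, though, and a whole class of any kind can lie outside its margin. Among 71 counted steps of this class the median correction is +4.0 kcal/mol; +3.4 kcal/mol to +4.7 kcal/mol holds four in five; this step lies inside that range. Knowing the class sharpens the estimate: add 4.0 kcal/mol to the electronic reaction energy of a further step to reach the one with zero-point energy, margin 0.7 kcal/mol, as far as that range reaches from the median; neither margin says how accurate a reaction energy is at this level: each measures the spread of the correction. Worked on this step, the rule by the count of molecules gives -31.0 kcal/mol; computed: -32.0 kcal/mol; 1.0 kcal/mol apart, inside the count's margin of 1.1 kcal/mol. With the class known, -35.5 kcal/mol plus 4.0 kcal/mol comes to -31.5 kcal/mol, which leaves 0.5 kcal/mol to the computed -32.0 kcal/mol, inside the class's margin of 0.7 kcal/mol; on this step the class's rule is the closer of the two.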